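`OC[C@@H:3]1C[N:5]1[CH3:8]`

Both reactions start from the same three-membered ring of one nitrogen and two carbons. N5 carries an alkyl group through C8, and the ring carbon C3 carries a hydroxymethyl group and the hydrogen H3. In both, the same event is drawn, as in `OC[C@@H:3]1C[N:5]1[CH3:8]>>OC[C:3]1=[N+:5]([CH2-:8])C1.[H][H]`. H8 leaves C8, H3 leaves C3, and the two hydrogens join as `[H][H]`. What remains has a formal negative charge on C8 and a formal positive charge on N5, which is now drawn with a double bond to C3. The reacting atoms H8, C8, N5, C3 and H3 make up a ring of five atoms at the transition state.

The one change is on C8. In the hydrogen member, `[CH3:8][N:5]1C[C@H:3]1CO`, C8 belongs to a methyl group on nitrogen. In the methyl member, `C[CH2:8][N:5]1C[C@H:3]1CO`, one hydrogen on C8 is replaced by methyl. The varied group stands directly on an atom that gives up a bond and takes on the formal negative charge. How high is the barrier for each member? Which of the three changing bonds responds to the new group? Where does the step end in energy?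

On conventions, barriers are counted from the minimum at the reactant end of the path; unless something else is named they are given in electronic energy, in the gas phase, at ωB97M-V/def2-TZVP//B3LYP-D3(BJ)/def2-SVP. The calculation gives a clear statement on the barrier: from the hydrogen member to the methyl member the barrier in electronic energy above the minimum at the reactant end of the path at ωB97M-V/def2-TZVP//B3LYP-D3(BJ)/def2-SVP in the gas phase goes down by 1.9 kcal/mol, from 92.3 kcal/mol to 90.4 kcal/mol.

Next come the two transition states. For what is said on bond progress, the bond orders are of Wiberg's kind, in the IAO basis, at B3LYP-D3(BJ)/def2-SVP. According to the calculation, the transition state is late in both members. The group stands on C8. C8-H8 is the bond to ask about at the outset, and the calculation finds that C8-H8 at the transition state of the hydrogen member, 1.94 Å, is shorter than that bond at the transition state of the methyl member, 1.99 Å. Within the hydrogen member, C8-H8 at the transition state of the hydrogen member, 1.94 Å, is longer than C3-H3, 1.73 Å, and at the transition state of the hydrogen member, C8-H8 and C3-H3 are about equally far along. For the same member the calculation also finds that C3-H3 and H8-H3 are about equally far along at the transition state of the hydrogen member. Turning to the methyl member, C8-H8 at the transition state of the methyl member, 1.99 Å, is longer than C3-H3, 1.71 Å, and at the transition state of the methyl member, C3-H3 and H8-H3 are about equally far along. For the remaining quantities the calculation finds that the two members are about the same in the H8-H3 distance, the C3-H3 distance, the mean share of their change in bond order that the three forming and breaking bonds have made and the synchronicity, all at the transition state.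

There remains the question of where the step ends. Here the calculation finds that the reaction energy in electronic energy between the minima at the two ends of the path at ωB97M-V/def2-TZVP//B3LYP-D3(BJ)/def2-SVP in the gas phase for the hydrogen member, 79.7 kcal/mol, is higher than that for the methyl member, 78.2 kcal/mol.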